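Let us start with what is drawn on the board: `C[C:4](c1ccccc1)=[N+:5]=[N-:1].c1coc([C:6]#[CH:9])n1>>C[C@@:4]1(c2ccccc2)[N:5]=[N:1][C:6](c2ncco2)=[CH:9]1`. On the left, C4 carries a methyl group and a phenyl ring and is bonded to N5, and N1 is the end atom of the diazo unit. In the partner, the end carbon C9 bears one hydrogen, and C6, at the other end of the triple bond, carries the oxazole ring, attached through the ring carbon between its oxygen and its nitrogen.

The step drawn here, read from left to right, is a 1,3-dipolar cycloaddition of a diazo compound to an alkyne.

Two bonds form, C4-C9 and N1-C6. C4-N5 drops to a single bond, and C6-C9 drops to a double bond. In the product a five-membered ring holds C4, N5, N1, C6 and C9, with the methyl group and the phenyl ring still on C4 and the oxazole ring still on C6. At the saddle point, the reacting atoms form a ring of five atoms.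

The saddle point and the minima on both sides were optimised at B3LYP-D3(BJ)/def2-SVP in the gas phase, and every other level is a single point on those geometries. How high is the barrier, and how far does the number differ from level to level? How far does the reaction energy differ?

The setting, unless another is named: electronic energy, B3LYP-D3(BJ)/def2-SVP, the gas phase, with a barrier measured from the separated molecules.

We start with the level that changes only the basis set. Set against B3LYP-D3(BJ)/def2-SVP, B3LYP-D3(BJ)/6-31G(d)//B3LYP-D3(BJ)/def2-SVP lowers the barrier, counted from the separated molecules, by 1.6 kcal/mol; both barriers are in electronic energy in the gas phase. Now we take a different functional with a different basis set. Set against B3LYP-D3(BJ)/def2-SVP, M06-2X/6-311+G(d,p)//B3LYP-D3(BJ)/def2-SVP raises the barrier, counted from the separated molecules, by 2.5 kcal/mol; both barriers are in electronic energy in the gas phase. Then comes a third functional, on the basis set of the geometry's own level. Set against B3LYP-D3(BJ)/def2-SVP, ωB97X-D/def2-SVP//B3LYP-D3(BJ)/def2-SVP raises the barrier, counted from the separated molecules, by 2.7 kcal/mol; both barriers are in electronic energy in the gas phase.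

Now the barriers themselves, in the same order of levels. On the geometries optimised at B3LYP-D3(BJ)/def2-SVP, the saddle point's and those of the minima on both sides, the barrier in electronic energy above the separated molecules in the gas phase comes to 9.6 kcal/mol at B3LYP-D3(BJ)/def2-SVP, 8.0 kcal/mol at B3LYP-D3(BJ)/6-31G(d), 12.1 kcal/mol at M06-2X/6-311+G(d,p) and 12.3 kcal/mol at ωB97X-D/def2-SVP.

We turn to the two ends of the step, in the same order again. The calculation gives a reaction energy that comes to -51.2 kcal/mol between the separate, relaxed molecules of the two sides, in electronic energy at B3LYP-D3(BJ)/def2-SVP in the gas phase. Next comes a reaction energy that comes to -54.8 kcal/mol between the separate, relaxed molecules of the two sides, in electronic energy at B3LYP-D3(BJ)/6-31G(d)//B3LYP-D3(BJ)/def2-SVP in the gas phase. Then we write down a reaction energy that comes to -53.1 kcal/mol between the separate, relaxed molecules of the two sides, in electronic energy at M06-2X/6-311+G(d,p)//B3LYP-D3(BJ)/def2-SVP in the gas phase. The fourth entry on the board is a reaction energy that comes to -58.5 kcal/mol between the separate, relaxed molecules of the two sides, in electronic energy at ωB97X-D/def2-SVP//B3LYP-D3(BJ)/def2-SVP in the gas phase.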